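On the arene of `S(c1ccccc1)(C1[C@@H]([C@@H](c2cc(OC)c(OC)c(OC)c2)ON=1)c1[c:1]c(OC[CH:3]=[CH2:4])c(OC)cc1)(=O)=O`, C1 carries the unpaired electron. One of its ring neighbours bears the allyl ether oxygen, and the other bears the isoxazoline ring with its phenylsulfonyl group. The alkene carbons of the allyl group are C3, the inner one, and C4, its methylene end.

Which bonds change? The product is `c1(c2OC[C@H:3]([c:1]2c(cc1)[C@H]1C(S(c2ccccc2)(=O)=O)=NO[C@@H]1c1cc(OC)c(c(OC)c1)OC)[CH2:4])OC`. C3-C1 forms, C4-C3 drops to a single bond, and the unpaired electron now sits on C4. The drawing shows a closure of a five-membered ring by an aryl radical onto an allyl group.

What should the structures promise? The forecaster reasoned that an aryl radical is very reactive, with its unpaired electron in an orbital of high s character. The forecaster expected a strongly exothermic closure and an early transition state. The short tether would have to turn the allyl group toward the radical lobe. Freezing rotation about the tether bonds should add a penalty to the free energy. The forming bond should be long, though slightly compressed by the ring constraint.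

What does the transition state look like? The optimised saddle point has C3-C1 at 2.38 Å in the transition structure and C4-C3 at 1.34 Å at the saddle point. The forecast of 2.32 Å for C3-C1 proved 0.06 Å too short. Beside these stand C4-C3 at 1.32 Å at the reactant end and C4-C3 at 1.49 Å at the product end, next to C3-C1 at 1.53 Å at the end of the path.

How large is the barrier? For the energies, numbers mean gas-phase free energy (Grimme's treatment of low modes, 298 K, 1 atm), measured from the starting minimum. The source of both geometries and energies is the neural network potential OrbMol v2. The computation finds a barrier of 2.8 kcal/mol. The blind guess of 6.5 kcal/mol for the barrier came out 3.7 kcal/mol too high. One initial conformer lies behind the barrier.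

And the balance of the step? It comes to a -33.2 kcal/mol reaction energy from one end of the path to the other. The potential stands in for ωB97M-V in def2-TZVPD.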